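`[CH:8]#[N+:1][O-:7].C[C:2](c1ncco1)=[O:5]>>C[C@:2]1(c2ncco2)[O:7][N:1]=[CH:8][O:5]1`

`Cl[C:8]#[N+:1][O-:7].C[C:2](c1ncco1)=[O:5]>>C[C@:2]1(c2ncco2)[O:7][N:1]=[C:8](Cl)[O:5]1`

Read from left to right, both reactions drawn here are of one class: each is a 1,3-dipolar cycloaddition of a nitrile oxide to a carbonyl group.

The single change between the two structures stands on C8: the hydrogen member carries a hydrogen atom there, the chloro member a chlorine atom. In each member the nitrile oxide is the chain C8, N1, O7, with a triple bond between C8 and N1, a formal positive charge on N1 and a formal negative charge on O7. The partner in both members is one ketone. Its carbonyl carbon C2, double-bonded to O5, bears a methyl group and an oxazole ring, attached through the ring carbon that lies between the ring nitrogen and the ring oxygen. Two bonds form in both members: C8-O5 closes one side of a new ring and O7-C2 closes the other. C8-N1 drops to a double bond, and O5-C2 drops to a single bond. No bond breaks as drawn. C8 gains the new bond to O5, and the varied group sits directly on this reacting atom. Each product is a five-membered ring of C2, O7, N1, C8 and O5, with the methyl group and the oxazole ring on C2 and the hydrogen or chlorine atom on C8.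

The numbers compared are barriers at B3LYP-D3(BJ)/def2-SVP in the gas phase; either member's barrier starts from the separated molecules; two barriers that lie 1.0 kcal/mol or less apart count as too close to call; the geometries come from B3LYP-D3(BJ)/def2-SVP for both kinds of energy, the harmonic frequencies from the same level; 298.15 K and 1 atm, ideal gas, are the conditions of the free energies; two freely moving molecules have become one body at the saddle point, which trades translation and rotation for vibration, and the free energy counts this trade where the electronic energy does not. In electronic energy, the hydrogen member has a barrier of 12.6 kcal/mol and the chloro member one of 6.8 kcal/mol: the chloro member has the lower one, by 5.8 kcal/mol. The hydrogen member comes to a barrier of 25.1 kcal/mol in free energy, the chloro member to one of 21.2 kcal/mol, a gap of 3.9 kcal/mol with the chloro member as the lower. Going from electronic energy to free energy, the barrier of the hydrogen member moves by +12.5 kcal/mol, that of the chloro member by +14.4 kcal/mol; the gap, the chloro member's barrier less the hydrogen member's, goes from -5.8 kcal/mol to -3.9 kcal/mol: a move of 1.9 kcal/mol. Over 38 counted pairs, made of 39 reactions of this class, the same change of the kind of energy moves a barrier by 13.4 kcal/mol in the median and a pair's gap by 0.6 kcal/mol, sizes without sign; eight of ten gaps move by 1.4 kcal/mol or less; the order that is called in electronic energy, in 33 pairs, stands in free energy in 28, is turned round in none and is too close to call in 5; this pair is among those counted. If a further pair of this class is in question, the gap in free energy is estimated as the gap in electronic energy, plus or minus 1.4 kcal/mol in eight cases of ten; against a gap's 0.6 kcal/mol, a barrier's own median move is 13.4 kcal/mol: twice as much or more; the 1.4 kcal/mol comes from the spread of the gaps' moves and holds nothing of the error of the harmonic treatment. With 1.9 kcal/mol, the move of this pair's gap lies beyond the 1.4 kcal/mol that eight of ten keep; the order of the two holds, with the chloro member the lower in electronic energy as in free energy.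

How often such an estimate holds was counted on some computed cases of the class; for further cases it may hold less often.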